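In `CN(C)C(=O)[C:5]#[N+:4][N-:3]C.[CH2:7]=[O:6]>>CN(C)C(=O)[C:5]1=[N:4][N:3](C)[CH2:7][O:6]1` the carbon C5 carries a dimethylamide group, attached through the carbonyl carbon of that group, and the nitrogen N3 carries a methyl group. N4 stands between C5 and N3 and bears no substituent of its own; the drawing gives it a formal positive charge and gives N3 a formal negative one. The second molecule is a bare carbonyl group, with two hydrogens on C7 and nothing on O6.

The step drawn here, read from left to right, is a 1,3-dipolar cycloaddition of a nitrile imine to a carbonyl group.

Partner A is `C[N-:3][N+:4]#[C:5]C(=O)N(C)C`, which bears N3, N4 and C5, and partner B is `[CH2:7]=[O:6]`, which bears O6 and C7.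

Which bonds have to change? Two bonds form, C5-O6 and N3-C7, and these close a ring of five atoms. O6-C7 drops to a single bond. C5-N4 is drawn triple on the left and double on the right. This leaves several things open: how far the new bonds have come at the top of the path, which partner gives up electrons, and what the bending costs.

Does the path stop at an intermediate on the way? The path runs in one stage.

How long are the new bonds at the top? The optimised structure has C5-O6 at 2.24 Å and N3-C7 at 1.97 Å at the transition state. In the ring they end at C5-O6 at 1.38 Å at the product end of the path and N3-C7 at 1.46 Å.

How far has each bond come in terms of electrons? The bond orders are of Wiberg's kind, in the IAO basis and the charges are IAO charges, at B3LYP-D3(BJ)/def2-SVP. C5-O6 has covered 20% of the way to its product bond order at the transition state, and N3-C7 has covered 40% of the way to its product bond order. The bonds already present in the partners show a bond order of 2.13 for C5-N4, a bond order of 1.56 for O6-C7 and a bond order of 1.37 for N3-N4. On average the two forming bonds stand at 30% of their change in bond order, and this is an early transition state.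

Which partner gives electrons? Partner A has given up 0.22 e of charge at the transition state, and partner B has taken up 0.22 e of charge at the transition state. The oxygen O6 carries -0.39 e on O6 at the reactant end of the path and then -0.49 e on O6 at the transition state. The nitrogen N3 carries -0.26 e on N3 at the reactant end of the path and then -0.17 e on N3 at the transition state.

Energies enter from here on. Unless something else is named, an energy here is an electronic energy at ωB97X-D/def2-SVP on geometries from B3LYP-D3(BJ)/def2-SVP in the gas phase and a barrier is counted from the complex of the two partners. For the frontier orbitals, the gap from the HOMO of partner A to the LUMO of partner B at B3LYP-D3(BJ)/def2-SVP, 4.9 eV, is smaller than the gap from the HOMO of partner B to the LUMO of partner A at B3LYP-D3(BJ)/def2-SVP, 6.5 eV.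

What does it cost to bend each partner into shape? The electronic distortion energy of partner B at B3LYP-D3(BJ)/def2-SVP in the gas phase, 7.4 kcal/mol, is smaller than that of partner A, 15.2 kcal/mol. The contact between the bent partners brings an electronic interaction energy of -23.9 kcal/mol between the two distorted partners at the transition state at B3LYP-D3(BJ)/def2-SVP in the gas phase.

How high is the climb? The calculation gives a barrier of 8.3 kcal/mol at ωB97X-D/def2-SVP//B3LYP-D3(BJ)/def2-SVP in the gas phase, in electronic energy, above the complex of the two partners.

Where does the step end? The closed ring stands at a reaction energy of -50.6 kcal/mol at ωB97X-D/def2-SVP//B3LYP-D3(BJ)/def2-SVP in the gas phase, in electronic energy, between the minima at the two ends of the path.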